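The forecaster could see the structures, the bonds that change, the level and the medium; it could see no number of the calculation. What lay in front of it was this step: `CC(C)(C)C(=O)[CH:2]=[CH2:3].FC(F)(F)[C:5](=[O:6])[O:9][OH:7]>>CC(C)(C)C(=O)[C@@H:2]1[CH2:3][O:7]1.FC(F)(F)[C:5]([OH:6])=[O:9]`. The step drawn here, read from left to right, is an epoxidation of an alkene by a peracid (the Prilezhaev reaction). Partner A is `[CH2:3]=[CH:2]C(=O)C(C)(C)C`, which bears C2 and C3, and partner B is `[O:6]=[C:5]([O:9][OH:7])C(F)(F)F`, which bears H7, C5, O6, O7 and O9.

Start with the drawing. In partner A a ketone group sits on C2, with a tert-butyl group on the far side of the carbonyl carbon, and C3 is the methylene end of the double bond. In partner B, C5 bears the trifluoromethyl group and the carbonyl oxygen O6. C5 is also joined to O9, and O9 to O7, which carries H7. The drawing asks for three new bonds, C3-O7, C2-O7 and H7-O6, and for two breaks, O7-H7 and O7-O9. C3-O7 and C2-O7 close a ring on the old double bond, so C3-C2 drops to a single bond. On the other partner, O9-C5 gains double-bond character and C5-O6 drops to a single bond, which leaves the acid on the right of the arrow.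

The forecaster reasoned that the ketone on C2 would drain electron density from the double bond and raise the barrier for an electrophilic oxygen. It reasoned that the trifluoromethyl group would make the peracid more electrophilic and the departing acid a better leaving group. That second effect should pull the barrier back down. For the geometry, the forecaster expected O7-O9 to be stretched but still unbroken at the transition state. It expected H7 to remain bound to O7 and to reach only weakly toward O6, since proton transfer should trail oxygen transfer. The forecaster judged that the deactivated alkene would push the transition state a little further along. It also judged that the partly formed carbon-oxygen bonds and the unfinished proton transfer would keep it around the middle of the path.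

Now to the calculation, and to the height of the pass. Here the level is ωB97X-D/def2-TZVP//B3LYP-D3(BJ)/def2-SVP in the gas phase, energies are told in electronic energy and a barrier is measured from the complex of the two partners, save where something else is named. By bond order is meant the Wiberg bond order in the IAO basis, by charge the IAO charge, at B3LYP-D3(BJ)/def2-SVP. The oxygen transfer has to clear a barrier of 30.6 kcal/mol in electronic energy above the complex of the two partners at ωB97X-D/def2-TZVP//B3LYP-D3(BJ)/def2-SVP in the gas phase. The blind forecast of 17.5 kcal/mol for the barrier in electronic energy above the complex of the two partners at ωB97X-D/def2-TZVP//B3LYP-D3(BJ)/def2-SVP in the gas phase was 13.1 kcal/mol too low. The whole step comes with a reaction energy of -53.4 kcal/mol in electronic energy between the minima at the two ends of the path at ωB97X-D/def2-TZVP//B3LYP-D3(BJ)/def2-SVP in the gas phase.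

Next, the saddle point itself. It has a single imaginary frequency of 401i cm-1, and the path runs in one stage. C3-O7 makes up 35% of the stretching of the several forming and breaking bonds in the imaginary mode, C2-O7 makes up 30% of the stretching of the several forming and breaking bonds in the imaginary mode, and O7-O9 makes up 32% of the stretching of the several forming and breaking bonds in the imaginary mode.

Take the ring bonds from the geometry. C3-O7 at the transition state, 2.09 Å, and C2-O7, 2.10 Å, are about the same. For comparison, the epoxide on the product side has a C3-O7 distance of 1.43 Å at the product end of the path and a C2-O7 distance of 1.45 Å.

The hydrogen comes next. The peracid enters with an O7-H7 distance of 1.00 Å at the reactant end of the path, and the saddle point has an O7-H7 distance of 1.00 Å at the transition state. The finished acid has an H7-O6 distance of 1.00 Å at the product end of the path. The saddle point has an H7-O6 distance of 1.71 Å at the transition state. The forecast of 1.55 Å for H7-O6 was 0.16 Å too short.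

Then the oxygen-oxygen bond, the one that has to give way. The peracid enters with an O7-O9 distance of 1.43 Å at the reactant end of the path, and the saddle point has an O7-O9 distance of 1.82 Å at the transition state. The forecast of 1.92 Å for O7-O9 was 0.10 Å too long, which counts as a hit.

A chemist would also ask which way electrons move between the two molecules. The gap from the HOMO of partner A to the LUMO of partner B at B3LYP-D3(BJ)/def2-SVP, 5.1 eV, is smaller than the gap from the HOMO of partner B to the LUMO of partner A at B3LYP-D3(BJ)/def2-SVP, 7.0 eV. Partner A has given up 0.31 e of charge at the transition state, and partner B has taken up 0.31 e of charge at the transition state. Within partner B, O9 carries a charge of -0.15 e on O9 at the reactant end of the path, set beside a charge of -0.31 e on O9 at the transition state. O7 carries a charge of -0.34 e on O7 at the reactant end of the path, set beside a charge of -0.34 e on O7 at the transition state.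

That leaves the look of the transition state, and for this the bonds have to be read one by one. The bond order of C3-O7 at the transition state, 0.31, and that of C2-O7, 0.28, are about the same. The bond order of O7-H7 at the transition state, 0.73, is larger than that of O7-O9, 0.53. C3-O7 has covered 33% of the way to its product bond order at the transition state, and C2-O7 has covered 31% of the way to its product bond order. O7-O9 has covered 46% of the way to its product bond order. On the hydrogen's side, H7-O6 has covered 17% of the way to its product bond order, and O7-H7 has covered -1% of the way to its product bond order. The several forming and breaking bonds have made 25% of their change in bond order on average. The blind forecast that the transition state would be central does not hold: the transition state is early.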